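Which groups sit on or next to the reacting atoms in the step `C/[N:5]=[N+:7](\C)[N-:4]C(=O)C(F)(F)F.C=CC[CH:6]=[CH2:8]>>C=CC[C@H:6]1[N:4](C(=O)C(F)(F)F)[N:7](C)[N:5](C)[CH2:8]1`?

As drawn, from left to right, this step is a 1,3-dipolar cycloaddition of an azimine to an alkene.

What does the left-hand molecule carry? In `C/[N:5]=[N+:7](\C)[N-:4]C(=O)C(F)(F)F`, three nitrogens form an open chain. N5, at one end, bears a methyl group and is drawn with a double bond to N7. N7, the middle atom, bears a second methyl group and the formal positive charge. N4, at the other end, holds the formal negative charge and is bonded to the carbonyl carbon of a trifluoroacetyl group. The trifluoromethyl group lies on the far side of that carbonyl carbon, one atom away from N4.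

What does the other molecule bring? The partner `C=CC[CH:6]=[CH2:8]` is a chain of five carbons with a double bond at each end and a single methylene group between the two alkenes. C6 and C8 are the two carbons of one of these double bonds. C8 is a methylene end, bearing two hydrogens. C6 bears one hydrogen and an allyl group.

Which bonds are new on the product side, and which are gone? The product is `C=CC[C@H:6]1[N:4](C(=O)C(F)(F)F)[N:7](C)[N:5](C)[CH2:8]1`. N5-C8 is a new bond, and so is N4-C6. No bond breaks as drawn. N5-N7 drops to a single bond. C8-C6 drops to a single bond.

What kind of molecule results? It is a saturated ring of five atoms, three nitrogens in a row and two carbons. No atom of the product is drawn with a formal charge. C6 is a stereocentre, drawn with one defined configuration.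

One set of geometries, optimised at B3LYP-D3(BJ)/def2-SVP, serves both levels; the comparison is of electronic energies in the gas phase; by reaction energy is meant the difference between the separate, relaxed molecules of the two sides.

At B3LYP-D3(BJ)/def2-SVP this step's reaction energy is -44.1 kcal/mol; at B3LYP-D3(BJ)/def2-TZVP it is -33.9 kcal/mol: a shift of +10.2 kcal/mol.

For this class (232 counted steps), the shift has its median at +10.0 kcal/mol; +8.5 kcal/mol to +11.5 kcal/mol holds eight of ten; this step, one of those counted, lies inside that span.

For a further step in this class, the estimate of the reaction energy at B3LYP-D3(BJ)/def2-TZVP is the value at B3LYP-D3(BJ)/def2-SVP plus 10.0 kcal/mol, allowing 1.5 kcal/mol, that span's farthest reach from its median; that margin is on the change of level alone.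

Applied to this step, the rule turns -44.1 kcal/mol into -34.1 kcal/mol (plus 10.0 kcal/mol), against -33.9 kcal/mol at B3LYP-D3(BJ)/def2-TZVP; 0.2 kcal/mol apart, inside the margin.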